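How can one step have several barriers, and which of them is "the barrier"?

Take the step as drawn: `c1(ccc2c(c1)n(cc2)Cc1cccnc1[O-:3])-c1c(c(N)n[nH]1)C#N.[CH3:7][Br:2]>>c1c2ccn(c2cc(c1)-c1[nH]nc(c1C#N)N)Cc1cccnc1[O:3][CH3:7].[Br-:2]`. In the substrate O3 carries the negative charge. The ring carbon bearing O3 has the ring nitrogen on one side and, on the other, the ring carbon with the methylene link to the nitrogen of the fused ring system. A cyano group and an amino group stand on a further ring, at the other end of the substrate. In the bromomethane, C7 carries three hydrogens and Br2. Between reactants and products, O3-C7 forms and C7-Br2 breaks, and Br2 stands alone as an anion in the products. What happens here is a substitution of halide by an aryloxide.

The bond changes can be read off the drawing. Three questions remain open. How high is the saddle point? In which kind of energy? Counted from what?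

Throughout, gas-phase electronic energy is meant, measured from the isolated molecules, save where noted. Behind both energies and geometries stands a neural network potential, OrbMol v2. On that basis this step has a 9.0 kcal/mol barrier above the isolated molecules, in electronic energy. The barrier belongs to a single initial conformer.

Now change the kind of energy. The treatment of low modes after Grimme places each vibration's entropy between that of a harmonic oscillator and that of a free rotor, with softer vibrations closer to the rotor, while zero-point energy and enthalpy stay harmonic. Free energy (1 atm, 298 K, low modes treated after Grimme) instead of electronic energy raises the barrier measured from the isolated molecules by 11.4 kcal/mol. The step now has a 20.4 kcal/mol barrier above the isolated molecules, in free energy.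

With two partners in play, from where is the barrier counted? The electronic barrier is 10.3 kcal/mol higher from the complex of the two partners than from the isolated molecules. The same saddle point carries a 19.3 kcal/mol barrier above the complex of the two partners, in electronic energy. Beside it stands a 19.3 kcal/mol barrier above the complex of both partners, in free energy. The potential was trained to match ωB97M-V in def2-TZVPD.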